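`CC(C)C[S:7][O:2][CH2:4][C:3]#[CH:6]`

On the left side an isobutyl group sits on S7, S7 is joined to O2, and O2 is joined to the methylene carbon C4. C4 carries the alkyne C3 and C6, and C6 is the terminal carbon with one hydrogen on it. The step as drawn is `CC(C)C[S:7][O:2][CH2:4][C:3]#[CH:6]>>CC(C)C[S@:7]([CH:6]=[C:3]=[CH2:4])=[O:2]`. As drawn, from left to right, this step is a [2,3]-sigmatropic rearrangement of a propargylic sulfenate to an allenyl sulfoxide. C6-S7 forms and C4-O2 breaks. O2-S7 rises to a double bond, C3-C4 rises to a double bond, and C3-C6 drops from a triple to a double bond. On the right side S7 still carries the isobutyl group and O2, and it now also carries the allene end C6. At the transition state the reacting atoms form a ring of five atoms: S7, O2, C4, C3 and C6.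

The forecaster reasoned that the sulfur lone pair would reach the far alkyne end easily. It expected some extra cost for bending the alkyne at the transition state, but it thought the easy reach of sulfur would keep that cost in check. The forecaster judged the sulfenate to be a high-energy, weakly bound species. It expected the new sulfinyl linkage to pay for what is lost, and it thought the allene would trim the energy gain slightly. The step should then run clearly downhill.

Now for the energies: energies are given in electronic energy at ωB97M-V/def2-TZVP//B3LYP-D3(BJ)/def2-SVP in the gas phase, unless something else is named, and a barrier is counted from the reactant at its lowest located minimum. The calculation puts the step at a barrier of 22.5 kcal/mol in electronic energy above the reactant at its lowest located minimum at ωB97M-V/def2-TZVP//B3LYP-D3(BJ)/def2-SVP in the gas phase. The blind forecast of 14.0 kcal/mol for the barrier in electronic energy above the reactant at its lowest located minimum at ωB97M-V/def2-TZVP//B3LYP-D3(BJ)/def2-SVP in the gas phase lies 8.5 kcal/mol under the calculated value.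

From where is that climb counted? The path has a starting point of its own. From it comes a barrier of 22.5 kcal/mol in electronic energy above the minimum at the reactant end of the path at ωB97M-V/def2-TZVP//B3LYP-D3(BJ)/def2-SVP in the gas phase.

Next comes the choice of method. Keeping the structures of the saddle point and of the minima on both sides as B3LYP-D3(BJ)/def2-SVP gave them, the barrier in electronic energy above the reactant at its lowest located minimum in the gas phase is 21.7 kcal/mol at B3LYP-D3(BJ)/def2-SVP, 16.3 kcal/mol at B3LYP-D3(BJ)/def2-TZVP, 27.4 kcal/mol at M06-2X/6-311+G(d,p), 16.6 kcal/mol at PBE0-D3(BJ)/def2-TZVP and 22.5 kcal/mol at ωB97M-V/def2-TZVP. Each method can also be held against the one that made the geometries. Going from B3LYP-D3(BJ)/def2-SVP to B3LYP-D3(BJ)/def2-TZVP//B3LYP-D3(BJ)/def2-SVP, in electronic energy in the gas phase, lowers the barrier, counted from the reactant at its lowest located minimum, by 5.4 kcal/mol. On the same comparison, going from B3LYP-D3(BJ)/def2-SVP to PBE0-D3(BJ)/def2-TZVP//B3LYP-D3(BJ)/def2-SVP, in electronic energy in the gas phase, lowers the barrier, counted from the reactant at its lowest located minimum, by 5.1 kcal/mol. For the remaining method, going from B3LYP-D3(BJ)/def2-SVP to M06-2X/6-311+G(d,p)//B3LYP-D3(BJ)/def2-SVP, in electronic energy in the gas phase, raises the barrier, counted from the reactant at its lowest located minimum, by 5.7 kcal/mol.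

That leaves where the step leads. The path ends with a reaction energy of -4.3 kcal/mol in electronic energy between the minima at the two ends of the path at ωB97M-V/def2-TZVP//B3LYP-D3(BJ)/def2-SVP in the gas phase. The geometry method gives a reaction energy of 4.7 kcal/mol in electronic energy between the minima at the two ends of the path at B3LYP-D3(BJ)/def2-SVP in the gas phase. The two sides show a reaction energy of -4.8 kcal/mol in electronic energy between the separate, relaxed molecules of the two sides at ωB97M-V/def2-TZVP//B3LYP-D3(BJ)/def2-SVP in the gas phase. The blind forecast of -19.0 kcal/mol for the reaction energy in electronic energy between the separate, relaxed molecules of the two sides at ωB97M-V/def2-TZVP//B3LYP-D3(BJ)/def2-SVP in the gas phase lies 14.2 kcal/mol under the calculated value.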